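Student: How high is the barrier for moving the methyl group in `CNC(N)(N)C(C)=O` from the carbonyl carbon over to the methylamino nitrogen, and what does the transition state look like?

Tutor: Let me begin where a forecaster began who saw only the drawn structures. The forecaster pictured the step as a methyl migration inside one molecule. In the forecaster's view the lone pair on the nitrogen would attack the methyl carbon from the side while the acyl carbon departs. The forecaster reasoned that the methyl group would travel as a cation-like fragment and would leave its electron pair on the acyl carbon. The forecaster judged that the resulting separation of charge should cost a great deal of energy with no surroundings to soften it. The forecaster thought that the two amino groups on the central carbon would give little help. From that cost the forecaster inferred that the transition state should be late and product-like. The forecaster also argued that the poor line of approach at the methyl carbon should push the barrier up further. For the geometry, the forecaster expected the old bond to be well extended and the new bond to be close to made.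

Now let us read the structures ourselves. The whole change is `C[NH:9]C(N)(N)[C:5](=O)[CH3:1]>>C[NH+:9](C(N)(N)[C-:5]=O)[CH3:1]`. In the reactant, C1 is the methyl carbon on the carbonyl carbon C5. N9 is the nitrogen that carries one methyl group and one hydrogen, and it is attached to the same central carbon as C5. That central carbon also bears two amino groups. In the product `C[NH+:9]([CH3:1])C(N)(N)[C-:5]=O`, N9 carries two methyl groups and a formal positive charge, and C5 carries a formal negative charge. Two bonds are involved: C1-N9 forms and C1-C5 breaks.

Take the geometry of the saddle point next, starting with the new bond. The optimised saddle point shows C1-N9 measuring 2.03 Å at the transition state, and the same contact ends as C1-N9 measuring 1.49 Å at the product end of the path. On this distance, the blind forecast of 2.00 Å for C1-N9 at the transition state came out 0.03 Å too short, which counts as a hit.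

The old bond starts as C1-C5 measuring 1.51 Å at the reactant end of the path. At the top of the path the calculation finds C1-C5 measuring 2.55 Å at the transition state. The forecast of 2.10 Å for C1-C5 came out 0.45 Å too short.

Lengths alone leave open how much bonding remains, and for that we turn to bond orders. A word on definitions: bond orders are Wiberg bond orders in the IAO basis and charges are IAO charges, at B3LYP-D3(BJ)/def2-SVP. The saddle point has a C1-N9 bond order of 0.45 at the transition state and a C1-C5 bond order of 0.33. Expressed as progress, C1-N9 stands at 47% of its change in bond order, while C1-C5 stands at 69% of its change in bond order. Over both bonds, on average the two forming and breaking bonds stand at 58% of their change in bond order. Regarding the place of the saddle point along the path, the blind forecast that the transition state would be late does not hold: the saddle point is central.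

The charges tell where the electrons go as the methyl group moves. The acyl carbon carries 0.36 e on C5 at the reactant end of the path and 0.02 e on C5 at the transition state. The nitrogen carries -0.42 e on N9 at the reactant end of the path and -0.18 e on N9 at the transition state.

That leaves your question about the height. For the energies, the level is M06-2X/def2-TZVP//B3LYP-D3(BJ)/def2-SVP in the gas phase and the energies are given in electronic energy, unless something else is named; a barrier is counted from the minimum at the reactant end of the path. The far end of the path gives a reaction energy in electronic energy between the minima at the two ends of the path at M06-2X/def2-TZVP//B3LYP-D3(BJ)/def2-SVP in the gas phase that comes to 64.7 kcal/mol. The climb to the saddle point is a barrier in electronic energy above the minimum at the reactant end of the path at M06-2X/def2-TZVP//B3LYP-D3(BJ)/def2-SVP in the gas phase that comes to 98.5 kcal/mol. As for that height, the blind forecast of 65.0 kcal/mol for the barrier in electronic energy above the minimum at the reactant end of the path at M06-2X/def2-TZVP//B3LYP-D3(BJ)/def2-SVP in the gas phase came out 33.5 kcal/mol too low.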